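The reaction as drawn, `c1ccc([N+:5](=[CH2:6])[O-:9])cc1.C[CH:3]=[CH2:4]>>C[C@@H:3]1[O:9][N:5](c2ccccc2)[CH2:6][CH2:4]1`, joins the phenyl nitrone `[CH2:6]=[N+:5]([O-:9])c1ccccc1` to propene `[CH2:4]=[CH:3]C`; its partner reaction brings the ethyl nitrone `[CH2:6]=[N+:5]([O-:9])CC` to the same alkene and ends in `CC[N:5]1[CH2:6][CH2:4][C@H:3](C)[O:9]1`. In propene, C3 carries the methyl group and C4 is the methylene end. In each nitrone, N5 bears the formal positive charge, O9 the formal negative charge, and C6 is doubly bonded to N5. Two bonds form, C6-C4 and O9-C3, and they close a five-membered ring, while C6-N5 and C4-C3 each drop to a single bond. The one change is the group on N5. That atom gains no bond as drawn and stands next to C6 and O9, which both do.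

From the structures, the ethyl group should leave the occupied orbital of the dipole high in energy. The forecaster reasoned that the phenyl group would conjugate with the nitrone in the reactant and that part of this stabilization would be lost at the transition state. It thought that the phenyl group would also pull electron density out of the dipole and weaken the main interaction with propene, though it was probably mistaken about that interaction, which with an alkyl alkene usually runs from the alkene's occupied orbital into the nitrone's empty one. In the forecaster's view, contact between the ring and propene should recover only part of that cost. The forecaster concluded that the ethyl nitrone would have the lower barrier, by a moderate margin.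

The setting, unless another is named: electronic energy, ωB97M-V/def2-TZVP//B3LYP-D3(BJ)/def2-SVP, the gas phase, with a barrier measured from the separated molecules. The blind forecast that the ethyl member would have the lower barrier does not hold: the barrier in electronic energy above the separated molecules at ωB97M-V/def2-TZVP//B3LYP-D3(BJ)/def2-SVP in the gas phase for the phenyl member, 10.4 kcal/mol, is lower than that for the ethyl member, 14.4 kcal/mol. The blind forecast of 1.5 kcal/mol for the gap by which the ethyl member would lie below the other, both barriers taken in electronic energy above the separated molecules at ωB97M-V/def2-TZVP//B3LYP-D3(BJ)/def2-SVP in the gas phase, came out 5.5 kcal/mol too large. Set side by side in the calculation, the barrier in electronic energy above the separated molecules at ωB97M-V/def2-TZVP//B3LYP-D3(BJ)/def2-SVP in the gas phase of the ethyl member lies 4.0 kcal/mol above that of the phenyl member.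

Both members pass through an endo transition state in which the reacting atoms form a ring of five atoms. The bonds to ask about are C6-C4 and O9-C3, the two that form at the neighbours of N5. Bond orders are Wiberg bond orders in the IAO basis and charges are IAO charges, at B3LYP-D3(BJ)/def2-SVP. The two members are about the same in the mean share of their change in bond order that the two forming bonds have made, the charge on C6, the charge on O9, the charge on C4, the charge on C3 and the synchronicity, all at the transition state. As for the place on the path, the transition state is early in both members. At the end of the step, the reaction energy in electronic energy between the separate, relaxed molecules of the two sides at ωB97M-V/def2-TZVP//B3LYP-D3(BJ)/def2-SVP in the gas phase for the ethyl member, -34.9 kcal/mol, is higher than that for the phenyl member, -40.5 kcal/mol. Finally, the method used for the geometries gives its own pair of barriers: the barrier in electronic energy above the separated molecules at B3LYP-D3(BJ)/def2-SVP in the gas phase for the phenyl member, 4.5 kcal/mol, is lower than that for the ethyl member, 9.2 kcal/mol.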